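`CC(C)C1([S@@H+:6][SiH2-:2])CC1`

Which bonds have to be made and broken between Si2, S6 and H6 in `CC(C)C1([S@@H+:6][SiH2-:2])CC1>>CC(C)C1([S:6][SiH3:2])CC1`?

The step drawn here, read from left to right, is a shift of a hydrogen from sulfur to silicon in the Lewis adduct of a silylene with a single thiol molecule, the second half of the insertion into the S-H bond, computed in the gas phase.

The Si2-H6 bond forms and the S6-H6 bond breaks: H6 passes from S6 to Si2.

What is the molecule on the left? It carries formal charges on two neighbouring atoms, a positive one on S6 and a negative one on Si2. S6 has three bonds, to Si2, to H6 and to a ring carbon. Si2 bears two hydrogens besides its bond to S6.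

What is the molecule on the right? It is neutral, with no formal charge on any atom. S6 has two bonds, to Si2 and to the ring carbon, and Si2 bears three hydrogens, the former H6 among them.

What sits on the carbon side of the sulfur? The sulfur is attached to a carbon of a three-membered ring, and that same carbon also bears an isopropyl group.

Both levels are run on one set of geometries, from B3LYP-D3(BJ)/def2-SVP; the energies are electronic, in the gas phase; each reaction energy is taken between the reactant and the product, each at its lowest located minimum.

From B3LYP-D3(BJ)/def2-SVP to ωB97M-V/def2-TZVP this step's reaction energy goes from -43.8 kcal/mol to -44.8 kcal/mol, a shift of -1.0 kcal/mol.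

Over 141 counted steps of this class, the shift has a median of -1.7 kcal/mol, eight of ten from -2.5 kcal/mol to -0.9 kcal/mol; this step is among those counted and lies inside that span.

With a further step of this class in hand, the class's rule gives that step's reaction energy at ωB97M-V/def2-TZVP as the one at B3LYP-D3(BJ)/def2-SVP less 1.7 kcal/mol; 0.8 kcal/mol is the margin, as far as that span reaches from the median; that margin is on the change of level alone.

This step by the rule: -43.8 kcal/mol less 1.7 kcal/mol comes to -45.5 kcal/mol, against -44.8 kcal/mol at ωB97M-V/def2-TZVP, 0.7 kcal/mol away, inside the margin; without the median shift the two values lie 1.0 kcal/mol apart.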